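At the reactant end of the path, before any bond has started to change, both molecules of this reaction are still intact, and the whole change is drawn as `C[S:2]C1CC1.Clc1ccc([C:1](=[O:8])[O:9][OH:7])cc1>>C[S@:2](C1CC1)=[O:7].Clc1ccc([C:1]([OH:8])=[O:9])cc1`. The step drawn here, read from left to right, is an oxidation of a sulfide or thiophene at sulfur by a peracid.

What does the sulfide bring? The molecule `C[S:2]C1CC1` has one sulfur atom, S2, and two carbon groups sit on it. One of them is a methyl group. The other is a cyclopropyl group, bound to S2 through one of its ring carbons. The cyclopropyl group is a ring of three carbon atoms. S2 carries no oxygen at this end of the path.

What does the peracid bring? In `[O:8]=[C:1]([O:9][OH:7])c1ccc(Cl)cc1` the carbon C1 carries three things: a double bond to O8, a single bond to O9, and a benzene ring. The benzene ring bears a chlorine atom in the position para to C1. O9 is joined by a single bond to O7, and O7 carries the hydrogen H7. The chain from O8 through C1, O9 and O7 to H7 is the peracid group, and every atom that reacts on this side belongs to it.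

Which bonds form? There are two new bonds. S2-O7 forms, and it gives the sulfur its oxygen. H7-O8 forms as well, and it places the hydrogen on the oxygen that was the carbonyl oxygen of the peracid.

Which bonds break? Two again, both at O7. O7-O9 breaks, which takes O7 out of the peracid group. O7-H7 breaks in the same step, which leaves O7 with no hydrogen.

What happens to the two remaining bonds at C1? Neither of them breaks. C1-O8 drops to a single bond, and O9-C1 rises to a double bond.

What stands at the product end? The sulfoxide `C[S@@:2](=[O:7])C1CC1` has S2 bound to the methyl group, the cyclopropyl group and O7. The carboxylic acid `[O:9]=[C:1]([OH:8])c1ccc(Cl)cc1` has C1 bound to the benzene ring, to O9 by a double bond, and to O8, which now carries the former H7. No bond to the methyl group, the cyclopropyl group or the chlorine atom changes anywhere in the step.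

How far a bond has come means the share that it has made of its change in Wiberg bond order between the path's two ends; energies are electronic, at B3LYP-D3(BJ)/def2-SVP, in the gas phase, counted from the complex of the two partners. 10.7 kcal/mol up to the saddle point, -44.7 kcal/mol from end to end of the path. The saddle point in numbers: S2-O7 2.23 Å (bond order 0.39), H7-O8 1.72 Å (bond order 0.12), O7-H7 1.00 Å (bond order 0.74) and O7-O9 1.77 Å (bond order 0.56).

There the four forming and breaking bonds have come 22% of their way on the mean; in its class, 74 steps computed alike, the median is 26% and eight of ten lie between 22% and 32%: this step lies at the lower edge of that span, within a point of its end. Of these steps the half with a reaction energy of -41.7 kcal/mol or under has its saddle points at a median of 24%, the other half at 28%: in this class the bonds have come less far at the saddle points of the more downhill steps; this step is of the more downhill half. Taken class by class, 116 classes computed alike: the classes' saddle points lie at a median of 27% in the third with the most downhill median reaction energies (-107.7 kcal/mol to -31.9 kcal/mol), 40% in the middle third, 51% in the third at the uphill end (-6.0 kcal/mol to +37.8 kcal/mol); this step's class, at -41.7 kcal/mol, belongs to the first third; for related steps textbooks know this direction, the more downhill the earlier the saddle point, as the Hammond postulate. A next step of this step's class has 6 points to allow for around the class's median: eight of ten or more of its steps keep within that; less far the more downhill that next step is. The def2-SVP basis is too small for the bonds of oxidised sulfur. On the same geometries the more reliable ωB97M-V/def2-TZVP gives this step a reaction energy of -54.8 kcal/mol. At ωB97M-V/def2-TZVP the median reaction energy for this step's class would be about -52 kcal/mol in place of -41.7 kcal/mol.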